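In `C[C:5](=[S:8])[O:7][c:4]1cccc(-c2ccoc2)c1>>C[C:5]([S:8][c:4]1cccc(-c2ccoc2)c1)=[O:7]` you have C4-S8 to make and C4-O7 to break. As drawn, from left to right, this step is a 1,3 shift of an aryl group from oxygen to sulfur in O-aryl thiono compounds.

What is the molecule on the left? It is `C[C:5](=[S:8])[O:7][c:4]1cccc(-c2ccoc2)c1`, a thiono ester of acetic acid. C5 carries a methyl group, a double bond to S8 and a single bond to O7, and O7 links C5 to C4. What is C4? It is a carbon of a six-membered benzene ring, and besides O7 its neighbours are two ring carbons, with no hydrogen on C4 itself. What else does that benzene ring carry? It has one further substituent, a furan ring of five members, four carbons and one oxygen. The furan is joined through a carbon that does not touch the furan oxygen, and a single ring carbon stands between the benzene carbon bearing it and C4. And S8 on the left? It is a terminal atom, with C5 as its one neighbour.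

What stands on the right? It is `C[C:5](=[O:7])[S:8][c:4]1cccc(-c2ccoc2)c1`, a thiol ester of acetic acid and an isomer of the molecule on the left. Here S8 has two neighbours, C5 and C4, and O7 is the terminal atom, with C5 as its one neighbour. Compare the bonds at C5 on the two sides. C5-S8 drops to a single bond, and O7-C5 rises to a double bond.

One set of geometries, optimised at B3LYP-D3(BJ)/def2-SVP, serves both levels; by reaction energy is meant the difference between the reactant and the product, each at its lowest located minimum; all energies are electronic energies in the gas phase. The reaction energy of this step is -11.1 kcal/mol at B3LYP-D3(BJ)/def2-SVP, -12.1 kcal/mol at ωB97M-V/def2-TZVP: the reaction energy shifts by -1.0 kcal/mol. Among the 253 steps counted for this class, the median shift is -1.4 kcal/mol, with eight of ten between -1.9 kcal/mol and -1.0 kcal/mol; this step is among those counted and lies at the upper end of that span. Given a further step of the class, the reaction energy at ωB97M-V/def2-TZVP is estimated as the one at B3LYP-D3(BJ)/def2-SVP less 1.4 kcal/mol, usually to within 0.5 kcal/mol, that span's farthest reach from its median; that margin is on the change of level alone. Applied to this step, the rule turns -11.1 kcal/mol into -12.5 kcal/mol (less 1.4 kcal/mol); at ωB97M-V/def2-TZVP the calculation gives -12.1 kcal/mol; the difference, 0.4 kcal/mol, is inside the margin; if the 1.4 kcal/mol is left out, the gap comes to 1.0 kcal/mol.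

How often such an estimate holds was counted on some computed cases of the class; for further cases it may hold less often.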